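`C[CH:9](C)[CH2:4]/[N:1]=[O+:6]\[CH2-:5]`

Five atoms make up the ring in which the bonds change at the saddle point: C9, C4, N1, O6 and C5. The starting material is `C[CH:9](C)[CH2:4]/[N:1]=[O+:6]\[CH2-:5]`. Here the isobutyl chain hangs on nitrogen through C4, N1 is drawn with a double bond to O6, and O6 carries a formal positive charge beside the negatively charged methylene C5. The product is `C[CH:9](C)[CH2:5][O:6][N:1]=[CH2:4]`. The whole step reads `C[CH:9](C)[CH2:4]/[N:1]=[O+:6]\[CH2-:5]>>C[CH:9](C)[CH2:5][O:6][N:1]=[CH2:4]`.

Reading one drawing against the other, the isopropyl carbon C9 changes its neighbour. C9-C4 breaks. C9-C5 forms. C4 stays on nitrogen, N1-O6 drops to a single bond, and C4-N1 rises to a double bond, which leaves C4 as a terminal methylene. The formal charges on O6 and C5 are gone in the product. The chain has walked from the nitrogen side of the molecule to the oxygen side.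

The saddle point and the minima on both sides of it were optimised at B3LYP-D3(BJ)/def2-SVP, and every other level is a single point on those structures. How high is the climb for moving a carbon group across this ring? How much does the answer move when the level changes? What does the reaction energy do at each level?

One convention before the energies: energies are given in electronic energy at B3LYP-D3(BJ)/def2-SVP in the gas phase, unless something else is named, and a barrier is counted from the minimum at the reactant end of the path. For the climb, the barrier in electronic energy above the minimum at the reactant end of the path in the gas phase, always with the saddle point and the minima on both sides as optimised at B3LYP-D3(BJ)/def2-SVP, comes to 34.7 kcal/mol at B3LYP-D3(BJ)/def2-SVP, 36.4 kcal/mol at B3LYP/def2-SVP and 34.2 kcal/mol at M06-2X/def2-TZVP.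

Next the reaction energies, in the same order of levels. At the geometry's own level the step comes out with a reaction energy of -44.2 kcal/mol in electronic energy between the minima at the two ends of the path at B3LYP-D3(BJ)/def2-SVP in the gas phase. The second level yields a reaction energy of -44.6 kcal/mol in electronic energy between the minima at the two ends of the path at B3LYP/def2-SVP//B3LYP-D3(BJ)/def2-SVP in the gas phase. The third level arrives at a reaction energy of -49.8 kcal/mol in electronic energy between the minima at the two ends of the path at M06-2X/def2-TZVP//B3LYP-D3(BJ)/def2-SVP in the gas phase.

That leaves the shifts of the barrier. Set against B3LYP-D3(BJ)/def2-SVP, B3LYP/def2-SVP//B3LYP-D3(BJ)/def2-SVP raises the barrier, counted from the minimum at the reactant end of the path, by 1.7 kcal/mol, both in electronic energy in the gas phase. Set against B3LYP-D3(BJ)/def2-SVP, M06-2X/def2-TZVP//B3LYP-D3(BJ)/def2-SVP moves the barrier, counted from the minimum at the reactant end of the path, by 0.6 kcal/mol, which counts as about the same, both in electronic energy in the gas phase.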